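Every nitrogen of the azimine `C/[N:9]=[N+:6](\C)[N-:7]C` carries one methyl group: N9 and N7 at the two ends of the chain, N6 in its middle. The alkyne `CC[C:1]#[CH:2]` has different ends as drawn: C1 bears an ethyl group, C2 bears one hydrogen. The full step, with labels on the reacting atoms: `C/[N:9]=[N+:6](\C)[N-:7]C.CC[C:1]#[CH:2]>>CC[C:1]1=[CH:2][N:9](C)[N:6](C)[N:7]1C`. The step drawn here, read from left to right, is a 1,3-dipolar cycloaddition of an azimine to an alkyne.

Start with the azimine as drawn. It has formal charges, plus on N6 and minus on N7, and N9 is joined to N6 by a double bond, while N7 is joined to N6 by a single bond. The two ends of this three-atom chain differ in the drawing: N9 is the doubly bonded end, N7 the negatively charged one. The alkyne brings two atoms, C1 and C2, joined by a triple bond. Which nitrogen meets which carbon can be read off the labels. N9 meets C2, the carbon with the hydrogen, and N7 meets C1, the carbon with the ethyl group. Two bonds form: N9-C2 and N7-C1. N9-N6 drops to a single bond. C2-C1 drops to a double bond. The three methyl groups and the ethyl group take no part in the bond changes as drawn. The product is `CC[C:1]1=[CH:2][N:9](C)[N:6](C)[N:7]1C`: new in it is a five-membered ring of C1, C2, N9, N6 and N7, which holds a carbon-carbon double bond and three nitrogens in a row, and it carries no formal charge.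

B3LYP-D3(BJ)/def2-SVP for energies, geometries and harmonic frequencies alike, ideal gases at 298.15 K and 1 atm each; in this class two molecules meet at the saddle point, and barriers count from the separated molecules. Added here are the changes in zero-point energy and thermal enthalpy and the entropy term, which is minus the temperature times the change in entropy. This reaction's barrier: 22.9 kcal/mol in electronic energy, 36.0 kcal/mol in free energy; the correction is +13.1 kcal/mol. The entropy term alone comes to +12.8 kcal/mol: at the saddle point two molecules move as one unit, and free motion has turned into vibration. 338 reactions counted for the class: a median correction of +13.7 kcal/mol, four in five between +12.1 kcal/mol and +14.7 kcal/mol; here it lies inside that range. A margin of 1.6 kcal/mol around the electronic barrier plus 13.7 kcal/mol took in at least four in five of these reactions: keep it for a further reaction. 22.9 kcal/mol plus 13.7 kcal/mol makes 36.6 kcal/mol; computed: 36.0 kcal/mol; the gap, 0.6 kcal/mol, lies inside the margin.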